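Trust nothing yet but the drawing: `COc1ccc([C:5]([CH2:7][O:6][CH:8]=[CH2:1])=[CH2:9])cc1>>COc1ccc([C:5](=[CH2:7])[CH2:9][CH2:1][CH:8]=[O:6])cc1`. C5 carries the para-methoxyphenyl ring and stands between two methylene carbons, C7 and C9. C9 is joined to C5 by the drawn double bond, while C7 is bonded to O6. O6 in turn carries the vinyl group, with C8 double-bonded to the methylene end C1. C1-C9 forms and O6-C7 breaks. In the same step C8-O6 rises to a double bond, C7-C5 rises to a double bond, C1-C8 drops to a single bond and C5-C9 drops to a single bond. The right side of the drawing has O6 on C8 as an aldehyde group, with a chain from C5 through C9 and C1 to C8.

The step drawn here, read from left to right, is a Claisen-type [3,3]-sigmatropic rearrangement of an allyl vinyl or allyl aryl ether, sulfide or amine.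

The forecaster reasoned that the aryl group on C5 should bring the barrier a little below that of aliphatic relatives. It judged a carbon-oxygen bond to be weaker than a carbon-carbon bond, which is mistaken as a general rule, since such single bonds are on average about equally strong, and it expected O6-C7 to change ahead of C1-C9. The forecaster reasoned that the forming carbonyl would carry the reaction strongly downhill, so the transition state should be early. It assumed a single saddle with no intermediate, so the path should run in one stage.

Now the path itself. Unless the sentence names something else, read every energy as electronic energy at B3LYP-D3(BJ)/def2-SVP in the gas phase and every barrier as measured from the minimum at the reactant end of the path. For the bonds, the bond orders are of Wiberg's kind, in the IAO basis and the charges are IAO charges.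

How far apart do C1 and C9 stand, and what of O6-C7? At 1% of the stretch of the path in which the bonds change, the electronic energy at B3LYP-D3(BJ)/def2-SVP in the gas phase is 11.6 kcal/mol above the minimum at the reactant end of the path, with C1-C9 at 2.68 Å (bond order 0.05), O6-C7 at 1.47 Å (0.88).

Where does the transition state lie? 40% of the stretch of the path in which the bonds change lies before the transition state. As to the position of that saddle point, the blind forecast that the transition state would be early does not hold: the two forming and breaking bonds have made 42% of their change in bond order at the transition state, on average: by that measure (under 40% early, over 60% late) it is central; where it lies on the way, in per cent of the stretch, is another measure.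

How high is the pass? In the calculation the climb comes out as a 29.7 kcal/mol barrier at ωB97M-V/def2-TZVP//B3LYP-D3(BJ)/def2-SVP in the gas phase, in electronic energy, above the minimum at the reactant end of the path, and next to it stands a 25.5 kcal/mol barrier at B3LYP-D3(BJ)/def2-SVP in the gas phase, in electronic energy, above the minimum at the reactant end of the path. The blind forecast of 27.0 kcal/mol for the barrier in electronic energy above the minimum at the reactant end of the path at B3LYP-D3(BJ)/def2-SVP in the gas phase came out 1.5 kcal/mol too high, which counts as a hit.

At what point does each of O6-C7 and C1-C9 reach half of its change? O6-C7 reaches half of its change at 39% of the stretch of the path in which the bonds change, and C1-C9 reaches half of its change at 53% of that stretch.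

Is the sequence of these two bonds settled? The blind forecast that O6-C7 would change before C1-C9 along the path has the numbers leaning in its favour: they put O6-C7 ahead, though not by enough on every measure for a firm call.

How many stages does the path have? The forecast that the path would run in one stage holds: the path has a single stage.

What remains of O6-C7 near the close of the stretch, and how short is C1-C9? At 98% of the stretch of the path in which the bonds change, the electronic energy at B3LYP-D3(BJ)/def2-SVP in the gas phase is 5.2 kcal/mol below the minimum at the reactant end of the path, with C1-C9 at 1.63 Å (bond order 0.92), O6-C7 at 2.41 Å (0.04). From the point at 98% of that stretch the energy has 12.1 kcal/mol yet to fall to the minimum at the product end of the path. The calculation gives a -17.3 kcal/mol reaction energy at B3LYP-D3(BJ)/def2-SVP in the gas phase, in electronic energy, between the minima at the two ends of the path.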